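Next to the reacting atoms of this step stand an ester group, a chlorine and a methyl group, as the drawing shows: `COC(=O)[C:5]1=[CH:6][C@H:3]2[C@H](C)[C@H](Cl)[C@@H:8]1[O:2][C:7]2=O>>COC(=O)[C:5]1=[CH:8][C@@H](Cl)[C@@H](C)[CH:3]=[CH:6]1.O=[C:7]=[O:2]`. The step drawn here, read from left to right, is a retro-Diels-Alder loss of carbon dioxide from the bicyclic adduct of a 2-pyrone and an alkene.

The ester group is on C5, which is bonded to C8. The chlorine is on the ring carbon bonded to C8, and the methyl group is on the ring carbon bonded to C3; these two substituted carbons are bonded to each other. C3 and C8 are the bridgeheads of the reactant and each carries one hydrogen. Between them runs a lactone bridge: C7, which bears the carbonyl oxygen, is bonded to C3, and O2 joins C7 to C8.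

The left side is one molecule, a bridged bicyclic lactone. The right side is two molecules, a cyclohexadiene and carbon dioxide. The carbocycle of the lactone has six ring atoms, and the cyclohexadiene ring has six as well.

Two bonds break: C3-C7 and C8-O2. No bond forms between atoms that were apart on the left. In the ring, C3-C6 rises to a double bond, C5-C8 rises to a double bond, and C6-C5 drops to a single bond. O2-C7 rises to a double bond, and C7 with its two oxygens is the carbon dioxide. C3 and C8 are stereocentres in the lactone and alkene carbons in the diene, where the ester group stands on the diene carbon C5.

Throughout this class one molecule becomes two; a single level serves throughout, B3LYP-D3(BJ)/def2-SVP in the gas phase, for geometries and harmonic frequencies too; both reaction energies are differences between the separate, relaxed molecules of the two sides, product side less reactant side; 298.15 K, every species an ideal gas at 1 atm. The correction of this step is -15.2 kcal/mol: its reaction energy is -6.0 kcal/mol in electronic energy and -21.2 kcal/mol in free energy. The entropy term alone comes to -12.8 kcal/mol: two molecules move and turn freely where one did, and what was vibration is now free motion; the remaining -2.4 kcal/mol of the correction comes from zero-point energy and thermal enthalpy. Leaving the class aside and counting all 8,144 computed steps in which one molecule becomes two, none larger than 24 non-hydrogen atoms, the middle one of the corrections is -15.1 kcal/mol; four in five stay between -17.1 kcal/mol and -13.3 kcal/mol; so a step of no known class is estimated by its electronic reaction energy less 15.1 kcal/mol, with 2.0 kcal/mol as the margin. The margin is too narrow for some kinds of splitting, though, which take off about 18 kcal/mol. In this one class 384 steps are counted: median correction -15.2 kcal/mol, four fifths of them between -15.6 kcal/mol and -14.8 kcal/mol; this step lies inside that range. For a further step of the class: take 15.2 kcal/mol off its electronic reaction energy to obtain the one in free energy; margin 0.4 kcal/mol, as far as that range reaches from the median; a margin here is on the correction alone, not on the reaction energy's own accuracy. On this step the coarser rule gives -21.1 kcal/mol against -21.2 kcal/mol computed: 0.1 kcal/mol apart, inside the coarser rule's margin of 2.0 kcal/mol. With the class's median, -6.0 kcal/mol less 15.2 kcal/mol, the estimate for this step, -21.2 kcal/mol, meets the computed value to the tenth; on this step the class's rule is the closer of the two.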